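How far does the barrier of this step, `C[C:3](=[O:2])[N:5](C)[Si:9](C)(C)C1OCCO1>>C/[C:3]([O:2][Si:9](C)(C)C1OCCO1)=[N:5]\C`, depend on the calculation behind it, and what do I allow for on a next step of its class?

Good question, and we take it from the structures. The bond to be made is Si9-O2 and the bond to be broken is Si9-N5. As drawn, from left to right, this step is a 1,3-shift of a silyl group from nitrogen to oxygen.

The reactant is a neutral amide whose nitrogen carries a silyl group. Read along its chain: Si9 is bonded to N5, N5 to C3, and C3 to O2, with a double bond drawn between C3 and O2. C3 also bears a methyl group. N5 bears a methyl group as well, which gives it three neighbours: C3, Si9 and that methyl carbon. O2 has C3 as its one neighbour. Si9 has four neighbours: N5, two methyl groups, and a carbon of a five-membered ring. That ring holds two oxygen atoms and three carbon atoms, and the carbon bonded to silicon stands between the two ring oxygens. None of the ring's bonds is among those that change. The two methyl groups and the ring stay on Si9 from one side of the arrow to the other.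

In the product, `C/[N:5]=[C:3](\C)[O:2][Si:9](C)(C)C1OCCO1`, Si9-O2 is the new bond, N5-C3 rises to a double bond, and C3-O2 drops to a single bond. O2 now bears C3 and Si9, and N5 bears C3 and its methyl group. Neither side carries a formal charge, and the two molecules are isomers.

Counted from the reactant at its lowest located minimum: electronic energies, gas phase, geometries from B3LYP-D3(BJ)/def2-SVP throughout. From B3LYP-D3(BJ)/def2-SVP to ωB97M-V/def2-TZVP this step's barrier goes from 16.8 kcal/mol to 14.4 kcal/mol: by -2.4 kcal/mol. Its class, 77 steps computed alike, has a median of -2.1 kcal/mol for that change, with eight of ten from -3.8 kcal/mol to -1.5 kcal/mol: this step lies inside that span. Add the class's median to a barrier at B3LYP-D3(BJ)/def2-SVP: in eight of ten or more of these steps the sum lay within 1.7 kcal/mol of the barrier at ωB97M-V/def2-TZVP; on a next step of the class allow for as much. Tried on this step: 14.7 kcal/mol expected, 14.4 kcal/mol found at ωB97M-V/def2-TZVP: off by 0.3 kcal/mol, inside the allowance.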